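Let us start with what the forecaster could see, and what not. It had the structures, the bonds that change, the level, the medium and the question, and it had no number of the calculation at all. Here is the step, with the reacting atoms labelled: `C[C:4]([O:5][C@@H:8](c1ccc(Cl)cc1)[CH:2]=[CH2:3])=[CH2:6]>>C[C:4](=[O:5])[CH2:6][CH2:3]/[CH:2]=[CH:8]/c1ccc(Cl)cc1`.

The step drawn here, read from left to right, is a Claisen-type [3,3]-sigmatropic rearrangement of an allyl vinyl or allyl aryl ether, sulfide or amine.

What can you read off the drawing? On the left, O5 joins C4 to C8. C8 carries the chlorophenyl ring and the vinyl arm made of C2 and C3. C4 carries a methyl group and a double bond to C6. On the right, C6-C3 forms and O5-C8 breaks. C4-O5 rises to a double bond. C8-C2 rises to a double bond. C6-C4 drops to a single bond. C2-C3 drops to a single bond. Walk from O5 through C4, C6, C3 and C2 to C8 and back to O5, and you have counted six atoms.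

What would you expect from this drawing alone? The forecaster reasoned that cleavage at C8 would generate benzylic, partially positive character there. It reasoned that this character should stabilise the transition state. It also expected the emerging conjugation of the aryl ring with the developing C2-C8 double bond to help. The forecaster concluded that O5-C8 should be stretched noticeably by the aryl group. The forecaster reasoned that the methyl group would ease the shift. The forecaster argued that making a strong carbonyl from an enol ether would render the step strongly downhill and would pull the transition state toward the reactant side. It reasoned that the stretch of the breaking bond would push the other way, and it judged that the balance would be a transition state central in bond orders. The forecaster concluded that the free-energy barrier would sit somewhat below that of a plain allyl vinyl ether. It expected the forming C6-C3 bond to remain rather long at the saddle point.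

Now the calculation comes in. How high is the climb? The level is B3LYP-D3(BJ)/def2-TZVP//B3LYP-D3(BJ)/def2-SVP in the gas phase, the energies are given in free energy (low modes after Grimme, 1 atm) and a barrier is counted from the reactant at its lowest located minimum, unless something else is named. Level after level on the same structures (the saddle point and the minima on both sides, from B3LYP-D3(BJ)/def2-SVP), the barrier in free energy (low modes after Grimme, 1 atm) above the reactant at its lowest located minimum in the gas phase reads 22.8 kcal/mol at B3LYP-D3(BJ)/def2-SVP, 29.1 kcal/mol at M06-2X/6-311+G(d,p), 28.7 kcal/mol at ωB97M-V/def2-TZVP, 28.2 kcal/mol at ωB97X-D/def2-TZVP and 20.6 kcal/mol at B3LYP-D3(BJ)/def2-TZVP. The blind forecast of 25.5 kcal/mol for the barrier in free energy (low modes after Grimme, 1 atm) above the reactant at its lowest located minimum at B3LYP-D3(BJ)/def2-TZVP//B3LYP-D3(BJ)/def2-SVP in the gas phase was 4.9 kcal/mol too high.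

For the step from end to end, the calculation has a reaction energy that comes to -23.3 kcal/mol between the reactant and the product, each at its lowest located minimum, in free energy (low modes after Grimme, 1 atm) at B3LYP-D3(BJ)/def2-TZVP//B3LYP-D3(BJ)/def2-SVP in the gas phase.

What does the saddle point look like? The reacting atoms form a ring of six atoms there, in a chair. Take the bond that forms: the optimised structures have a C6-C3 distance of 1.54 Å at the product end of the path and a C6-C3 distance of 2.49 Å at the transition state. The forecast of 2.30 Å for C6-C3 was 0.19 Å too short. Now the bond that breaks, where you find an O5-C8 distance of 1.42 Å at the reactant end of the path and an O5-C8 distance of 1.93 Å at the transition state. The forecast of 2.02 Å for O5-C8 was 0.09 Å too long, which counts as a hit.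

How far has each bond come? Bond orders are Wiberg bond orders in the IAO basis and charges are IAO charges, at B3LYP-D3(BJ)/def2-SVP. The bond that forms carries C6-C3 with a bond order of 0.24 at the transition state, and the bond that breaks carries O5-C8 with a bond order of 0.42. Around the ring you read C4-O5 with a bond order of 1.33 and C8-C2 with a bond order of 1.29. The remaining two show C6-C4 with a bond order of 1.53 and C2-C3 with a bond order of 1.63. Measured against the two ends of the path, C6-C3 stands at 25% of its change in bond order, and O5-C8 stands at 55% of its change in bond order. What about the sequence? At the transition state, O5-C8 is further along than C6-C3, and along the path O5-C8 changes before C6-C3. The path has a single stage. On average the two forming and breaking bonds stand at 40% of their change in bond order at the transition state. The blind forecast that the transition state would be central does not hold: the saddle point is early.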